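Which bonds have to be made and which broken between the labelled atoms of `CC(=O)[N-:3]/[N+:5](C)=[N:4]/C.CO/[CH:6]=[CH:1]/C>>CO[C@H:6]1[N:3](C(C)=O)[N:5](C)[N:4](C)[C@@H:1]1C`? As drawn, from left to right, this step is a 1,3-dipolar cycloaddition of an azimine to an alkene. Two bonds form, N4-C1 and N3-C6. The alkene's C1-C6 drops to a single bond, and N4-N5 of the azimine drops to a single bond. The azimine is a chain of three nitrogens. N3 at one end carries the acetyl group and the formal negative charge, N5 in the middle carries a methyl group and the formal positive charge, and N4 at the other end carries a methyl group. The alkene is drawn trans, with a methoxy group on C6 and a methyl group on C1, and each of these carbons also bears one hydrogen. The new bonds thus join the acetyl-bearing nitrogen to the methoxy-bearing carbon and the methyl-bearing N4 to the methyl-bearing carbon. The product `CO[C@@H:6]1[C@@H:1](C)[N:4](C)[N:5](C)[N:3]1C(C)=O` is a neutral saturated ring of five atoms, with C1 and C6 as stereocentres. At the saddle point the reacting atoms form a ring of five atoms, endo with the methyl group on C1 as the reference group. No structure was relaxed in a solvent model: each such model acts on the gas-phase geometries as they are; all barriers rest on electronic energies from B3LYP-D3(BJ)/def2-SVP; as its zero a barrier has the separated molecules. This step has a barrier of 5.5 kcal/mol in the gas phase and one of 9.9 kcal/mol in a conductor-like polarizable continuum model of acetonitrile; the shift with the change of medium is +4.4 kcal/mol. With 203 steps of this class counted, the barrier shifts by a median of +4.1 kcal/mol, in eight of ten steps by +1.7 kcal/mol to +6.3 kcal/mol; this step belongs to those counted and lies within that span. Should a further step of the class come up, the class's rule gives that step's barrier in the conductor-like model of acetonitrile as the one in the gas phase plus 4.1 kcal/mol, plus or minus 2.4 kcal/mol, the farthest that the span runs from its median; that margin is on the change of medium alone; with 2.4 kcal/mol of margin on 4.1 kcal/mol, eight cases of ten share the sign of the shift, while its size runs from +1.7 kcal/mol to +6.3 kcal/mol. On the present step 5.5 kcal/mol plus 4.1 kcal/mol comes out at 9.6 kcal/mol, while the conductor-like model of acetonitrile gives 9.9 kcal/mol; the gap, 0.3 kcal/mol, lies inside the margin; without the 4.1 kcal/mol of the rule the gap is 4.4 kcal/mol. On the same geometries the more reliable ωB97M-V/def2-TZVP gives this step a gas-phase barrier of 14.2 kcal/mol.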